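A: The step as drawn: `[C@]1([C@@H](O)[C@@H]([C@]23CCC(=O)[C@H]2[C@](C)([C@@H](C1)OC(CSc1cc(c[n:4]c1)OC)=O)[C@H](C)CC3)C)(C=C)C.C[CH2:6][Br:7]>>C1[C@@]([C@@H](O)[C@H](C)[C@]23[C@@H](C(=O)CC3)[C@@]([C@@H]1OC(=O)CSc1c[n+:4]([CH2:6]C)cc(c1)OC)(C)[C@H](C)CC2)(C)C=C.[Br-:7]`. N4 is a ring nitrogen carrying no substituent, and both ring carbons beside it bear hydrogen only. The next ring carbons along bear a methoxy group and a sulfur atom that links the ring to the ester side chain. C6 is a methylene carbon with a methyl group and Br7 on it.

B: Which bonds change?

A: N4-C6 forms and C6-Br7 breaks. In the product N4 bears the ethyl group and a formal positive charge, and Br7 is a bromide anion. The step is an SN2 attack on an alkyl halide by the ring nitrogen of a pyridine-type heteroarene.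

B: How high does the barrier lie, and which number do we quote for it?

A: Let us fix terms: gas-phase electronic energy is meant, measured from the separate molecules, if nothing else is said. A neural network potential named OrbMol v2 provided both energies and geometries. In the calculation the step carries a barrier that comes to 29.2 kcal/mol in electronic energy above the separate molecules. The path began from one starting conformer.

B: That is the bare electronic energy. What happens when we go on to free energy?

A: The barrier measured from the isolated molecules goes up by 13.3 kcal/mol once free energy (1 atm, 298 K, low modes after Grimme) replaces electronic energy. Read this way, this step carries a barrier that comes to 42.5 kcal/mol in free energy above the separated molecules.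

B: The free energy here treats low modes after Grimme. What does that treatment do?

A: Each vibration's entropy is placed between that of a harmonic oscillator and that of a free rotor, and the softer the vibration, the closer to the rotor, while zero-point energy and enthalpy stay harmonic.

B: Now the zero. From what else can the barrier be counted, and how far does the number move?

A: The second count gives a barrier that comes to 33.9 kcal/mol in electronic energy above the partners' complex. From the partners' complex the electronic barrier is 4.7 kcal/mol higher than from the separated molecules.

B: And free energy from that same zero?

A: There the step carries a barrier that comes to 35.0 kcal/mol in free energy above the two partners' complex. The potential mimics ωB97M-V/def2-TZVPD.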